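`c1cc(C2CC2)cc([C:4]2=[CH:7][C:10](=[O:5])[C:2](=[O:3])[O:6]2)c1`

A: Take the ring as drawn: five atoms, C4, C7, C10, C2 and O6. C4 carries the phenyl ring with its cyclopropyl group, C7 carries a hydrogen, and C10 and C2 are neighbouring carbonyl carbons, with O5 on C10 and O3 on C2. O6 bridges C2 and C4.

B: And the step itself?

A: As drawn, it runs `c1cc(C2CC2)cc([C:4]2=[CH:7][C:10](=[O:5])[C:2](=[O:3])[O:6]2)c1>>c1cc(C2CC2)cc([C:4]([CH:7]=[C:10]=[O:5])=[O:6])c1.[C-:2]#[O+:3]`.

B: What kind of step is that?

A: The step drawn here, read from left to right, is a loss of carbon monoxide from a furan-2,3-dione to an alpha-oxoketene.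

B: Which bonds change, going by the drawing?

A: Two bonds break, O6-C2 and C2-C10, so C2 leaves with O3 as a separate molecule. O6-C4 rises to a double bond, C7-C4 drops to a single bond, C10-C7 rises to a double bond, and C2-O3 rises to a triple bond.

B: That leaves two open questions. How high is the saddle point on this path, and how far does that number differ from level to level?

A: The saddle point and the minima on both sides were optimised at B3LYP-D3(BJ)/def2-SVP, and each other level is a single point on those geometries.

B: Begin with the level of the optimisation.

A: What follows is electronic energy at B3LYP-D3(BJ)/def2-SVP in the gas phase wherever nothing else is named, with each barrier counted from the reactant at its lowest located minimum. For the path from the ring to the saddle point, the calculation finds a barrier of 28.7 kcal/mol in electronic energy above the reactant at its lowest located minimum at B3LYP-D3(BJ)/def2-SVP in the gas phase.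

B: What comes out with the basis set changed, at B3LYP-D3(BJ)/def2-TZVP?

A: That single point gives a barrier of 25.6 kcal/mol in electronic energy above the reactant at its lowest located minimum at B3LYP-D3(BJ)/def2-TZVP//B3LYP-D3(BJ)/def2-SVP in the gas phase.

B: And the third level, ωB97X-D/def2-SVP?

A: Here the saddle point stands at a barrier of 33.3 kcal/mol in electronic energy above the reactant at its lowest located minimum at ωB97X-D/def2-SVP//B3LYP-D3(BJ)/def2-SVP in the gas phase.

B: Now the two sides of the reaction: `O=C1C=C(c2cccc(C3CC3)c2)OC1=O` against `O=C=CC(=O)c1cccc(C2CC2)c1` and `[C-]#[O+]`.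

A: The level of the optimisation gives a reaction energy of 22.6 kcal/mol in electronic energy between the separate, relaxed molecules of the two sides at B3LYP-D3(BJ)/def2-SVP in the gas phase. The second level brings a reaction energy of 16.2 kcal/mol in electronic energy between the separate, relaxed molecules of the two sides at B3LYP-D3(BJ)/def2-TZVP//B3LYP-D3(BJ)/def2-SVP in the gas phase. The third brings a reaction energy of 22.7 kcal/mol in electronic energy between the separate, relaxed molecules of the two sides at ωB97X-D/def2-SVP//B3LYP-D3(BJ)/def2-SVP in the gas phase.

B: Back to the barrier, then, in the same order of levels. What is the shift for the second one?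

A: Going from B3LYP-D3(BJ)/def2-SVP to B3LYP-D3(BJ)/def2-TZVP//B3LYP-D3(BJ)/def2-SVP, in electronic energy in the gas phase, lowers the barrier, counted from the reactant at its lowest located minimum, by 3.1 kcal/mol.

B: And for the third?

A: Going from B3LYP-D3(BJ)/def2-SVP to ωB97X-D/def2-SVP//B3LYP-D3(BJ)/def2-SVP, in electronic energy in the gas phase, raises the barrier, counted from the reactant at its lowest located minimum, by 4.6 kcal/mol.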